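In the reaction `COC(=O)[C:7]([C:1](C)=[CH2:8])=[CH2:5].[CH2:6]=[O:9]>>COC(=O)[C:7]1=[C:1](C)[CH2:8][CH2:6][O:9][CH2:5]1`, a methyl ester group sits on C7 and a methyl group on C1. These two inner carbons of the diene each carry a methylene end, C5 on C7 and C8 on C1. In the partner, C6 bears two hydrogens and is double-bonded to O9. The step drawn here, read from left to right, is a hetero-Diels-Alder reaction of a diene with a heterodienophile. Two bonds form, C8-C6 and C5-O9. C1-C7 rises to a double bond, while C8-C1, C7-C5 and C6-O9 each drop to a single bond. The product has a six-membered ring.

The forecaster reasoned that the methyl group made C8 the nucleophilic end of the diene, and that the ester group drew density away from C5. The forecaster pictured C6 as the electrophilic end of formaldehyde and O9 as its nucleophilic end. The forecaster argued that the strong pi bond of formaldehyde would add to the barrier, and that the ester group would add to it by reducing the donor ability of the diene. For the overall change, the forecaster reasoned that trading two pi bonds for two sigma bonds would be strongly favourable. A small loss of diene conjugation should oppose that exchange.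

How high is the barrier? Barriers are counted from the separated molecules; unless something else is named they are given in electronic energy, in the gas phase, at ωB97M-V/def2-TZVP//B3LYP-D3(BJ)/def2-SVP. The calculation gives a 17.8 kcal/mol barrier in electronic energy above the separated molecules at ωB97M-V/def2-TZVP//B3LYP-D3(BJ)/def2-SVP in the gas phase. The blind forecast of 25.0 kcal/mol for the barrier in electronic energy above the separated molecules at ωB97M-V/def2-TZVP//B3LYP-D3(BJ)/def2-SVP in the gas phase was 7.2 kcal/mol too high.

Zero-point energy comes next, with a 20.3 kcal/mol barrier in electronic energy with zero-point energy above the separated molecules at ωB97M-V/def2-TZVP//B3LYP-D3(BJ)/def2-SVP in the gas phase. Enthalpy brings a 19.1 kcal/mol barrier in enthalpy above the separated molecules at ωB97M-V/def2-TZVP//B3LYP-D3(BJ)/def2-SVP in the gas phase. The step to free energy brings a 32.2 kcal/mol barrier in free energy (harmonic, 1 atm) above the separated molecules at ωB97M-V/def2-TZVP//B3LYP-D3(BJ)/def2-SVP in the gas phase. The treatment of low modes after Grimme places the entropy of each vibration between that of a harmonic oscillator and that of a free rotor, the softer the vibration the closer to the rotor, while zero-point energy and enthalpy stay harmonic. That treatment yields a 32.0 kcal/mol barrier in free energy (low modes after Grimme, 1 atm) above the separated molecules at ωB97M-V/def2-TZVP//B3LYP-D3(BJ)/def2-SVP in the gas phase. The choice of standard state remains, and the harmonic treatment then yields a 30.3 kcal/mol barrier in free energy (harmonic, 1 M) above the separated molecules at ωB97M-V/def2-TZVP//B3LYP-D3(BJ)/def2-SVP in the gas phase. The treatment of low modes then yields a 30.1 kcal/mol barrier in free energy (low modes after Grimme, 1 M) above the separated molecules at ωB97M-V/def2-TZVP//B3LYP-D3(BJ)/def2-SVP in the gas phase.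

For the level of theory, keeping the structures of the saddle point and of the minima on both sides as B3LYP-D3(BJ)/def2-SVP gave them, the barrier in electronic energy above the separated molecules in the gas phase is 12.3 kcal/mol at B3LYP-D3(BJ)/def2-SVP, 17.7 kcal/mol at M06-2X/def2-TZVP, 10.3 kcal/mol at PBE0-D3(BJ)/def2-SVP and 17.8 kcal/mol at ωB97M-V/def2-TZVP. Set against B3LYP-D3(BJ)/def2-SVP, M06-2X/def2-TZVP//B3LYP-D3(BJ)/def2-SVP raises the barrier, counted from the separated molecules, by 5.4 kcal/mol, both in electronic energy in the gas phase. Set against B3LYP-D3(BJ)/def2-SVP, PBE0-D3(BJ)/def2-SVP//B3LYP-D3(BJ)/def2-SVP lowers the barrier, counted from the separated molecules, by 2.0 kcal/mol, both in electronic energy in the gas phase.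

The medium is the last thing to vary. Going from the gas phase to a conductor-like polarizable continuum model of toluene at B3LYP-D3(BJ)/def2-SVP, in electronic energy, moves the barrier, counted from the separated molecules, by 0.4 kcal/mol, which counts as about the same. Going from the gas phase to the SMD (solvation model based on density) continuum model of toluene at B3LYP-D3(BJ)/def2-SVP, in electronic energy, moves the barrier, counted from the separated molecules, by 0.5 kcal/mol, which counts as about the same. Going from the gas phase to a conductor-like polarizable continuum model of acetonitrile at B3LYP-D3(BJ)/def2-SVP, in electronic energy, moves the barrier, counted from the separated molecules, by 0.9 kcal/mol, which counts as about the same. Going from the gas phase to the SMD (solvation model based on density) continuum model of acetonitrile at B3LYP-D3(BJ)/def2-SVP, in electronic energy, moves the barrier, counted from the separated molecules, by 0.2 kcal/mol, which counts as about the same.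

The path ends with a reaction energy of -32.3 kcal/mol in electronic energy between the minima at the two ends of the path at B3LYP-D3(BJ)/def2-SVP in the gas phase. The same span shows a reaction energy of -32.5 kcal/mol in electronic energy between the minima at the two ends of the path at ωB97M-V/def2-TZVP//B3LYP-D3(BJ)/def2-SVP in the gas phase. The overall balance is a reaction energy of -36.1 kcal/mol in electronic energy between the separate, relaxed molecules of the two sides at ωB97M-V/def2-TZVP//B3LYP-D3(BJ)/def2-SVP in the gas phase. The blind forecast of -31.0 kcal/mol for the reaction energy in electronic energy between the separate, relaxed molecules of the two sides at ωB97M-V/def2-TZVP//B3LYP-D3(BJ)/def2-SVP in the gas phase was 5.1 kcal/mol too high.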